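`CC[N:8](/[CH:3]=[N:7]/CC(C)C)[C:5](C)=O`

Two nitrogens flank the carbon C3 in this step: `CC[N:8](/[CH:3]=[N:7]/CC(C)C)[C:5](C)=O>>CC/[N:8]=[CH:3]/[N:7](CC(C)C)[C:5](C)=O`.

Which groups sit on the reacting atoms? N8 bears an ethyl group, C3 and the acetyl carbon C5. C3 bears one hydrogen and stands in a double bond to N7. N7 bears an isobutyl group. C5 bears a methyl group and a carbonyl oxygen, and its one bond to nitrogen runs to N8. The reactant is an amidine with an acetyl group on N8, the nitrogen joined to C3 by a single bond.

As drawn, from left to right, this step is a 1,3-shift of an acyl group between the two nitrogens of an amidine.

Which bonds change between these atoms? C5 is the atom that changes partners: C5-N8 breaks and C5-N7 forms. In the same step N8-C3 rises to a double bond and C3-N7 drops to a single bond.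

What is new in the product? It is again an amidine, now with the acetyl group on N7 beside the isobutyl group, while N8 bears the ethyl group and the double bond to C3.

The class here is one where one molecule passes through the saddle point; the barriers stand above the reactant at its lowest located minimum, and B3LYP-D3(BJ)/def2-SVP, gas phase, supplied energies, geometries and harmonic frequencies.

A barrier with zero-point energy is the electronic barrier plus the change in the energy that vibrations retain at absolute zero.

In electronic energy the barrier is 38.9 kcal/mol, with zero-point energy 37.3 kcal/mol: this step's correction comes to -1.6 kcal/mol.

Among 86 steps of this class the correction runs from -2.1 kcal/mol to -1.4 kcal/mol in four cases of five, with -1.8 kcal/mol as its median; the step told here lies inside that range.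

With 1.8 kcal/mol taken off, the electronic barrier met the barrier with zero-point energy within 0.4 kcal/mol in at least four of five counted steps; the same serves for a further step of the class.

Here: 38.9 kcal/mol less 1.8 kcal/mol leaves 37.1 kcal/mol, against 37.3 kcal/mol computed: 0.2 kcal/mol apart, inside the margin.

How often such an estimate holds was counted on some computed cases of the class; for further cases it may hold less often.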